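Notes to self, reading the drawing for what sits on and next to the reacting atoms: `C=C[N:1]=[N+:7]=[N-:9].CC(=O)OC[C:5]#[C:6]C>>C=C[n:1]1[n:7][n:9][c:5](COC(C)=O)[c:6]1C`.

As drawn, from left to right, this step is a 1,3-dipolar cycloaddition of an azide to an alkyne.

Left side, first molecule: vinyl azide, a chain of three nitrogens, N1, N7 and N9, with the vinyl group on N1. As drawn, the middle atom N7 carries the formal plus charge and the end atom N9 the formal minus charge. Left side, second molecule: butynyl acetate, an alkyne whose triple bond joins C5 and C6. C6 bears a methyl group. C5 bears a methylene group, and that methylene is linked through oxygen to the acetyl group, which puts the acetate ester one carbon away from the triple bond.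

Right side: a single molecule, a triazole. Its ring has five atoms: N1, N7, N9, C5 and C6. Two bonds form, N1-C6 and N9-C5, each joining one end of the azide chain to one alkyne carbon. On the ring, the vinyl-bearing N1 is bonded to the methyl-bearing C6, and N9 to C5 with its acetate arm. The triple bond between C5 and C6 is gone, and those two carbons stand as ring neighbours. The two formal charges are gone as well. No atom pair comes apart.

The comparison is of electronic energies in the gas phase; a reaction energy is the difference between the separate, relaxed molecules of the two sides; both levels are run on one set of geometries, from B3LYP-D3(BJ)/def2-SVP.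

For this step the calculation gives a reaction energy of -74.5 kcal/mol at B3LYP-D3(BJ)/def2-SVP and of -66.2 kcal/mol at B3LYP-D3(BJ)/def2-TZVP: the reaction energy shifts by +8.3 kcal/mol.

Over 427 counted steps of this class, the median shift is +8.2 kcal/mol, with eight of ten between +7.1 kcal/mol and +9.3 kcal/mol; among those counted, this step lies inside that span.

As to a further step of the class, its reaction energy at B3LYP-D3(BJ)/def2-SVP plus 8.2 kcal/mol stands for the one at B3LYP-D3(BJ)/def2-TZVP, allowing 1.1 kcal/mol (how far that span reaches from its median); the margin tells how well the one level can stand in for the other in this class, not how accurate either is.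

This step by the rule: -74.5 kcal/mol plus 8.2 kcal/mol comes to -66.3 kcal/mol, where B3LYP-D3(BJ)/def2-TZVP gives -66.2 kcal/mol; the difference, 0.1 kcal/mol, is inside the margin.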